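What sits on the atoms that react? In `CC(=O)O[c:6]1[n:10][n:2][cH:4][n:8][n:9]1`, C6 carries the oxygen of the ester group and C4 carries a hydrogen. Each of these carbons has two ring nitrogens beside it: N9 and N10 at C6, N2 and N8 at C4. In `[CH:3]#[CH:11]`, C3 and C11 each carry one hydrogen.

Which bonds change? The reaction as drawn is `CC(=O)O[c:6]1[n:10][n:2][cH:4][n:8][n:9]1.[CH:3]#[CH:11]>>CC(=O)O[C@@:6]12[N:10]=[N:2][C@@H:4]([N:8]=[N:9]1)[CH:11]=[CH:3]2`. Read from the drawing, C6-C3 and C4-C11 form, and N10-N2 and N9-N8 rise to double bonds. C6-N9, C6-N10, N2-C4 and N8-C4 drop to single bonds, and C3-C11 drops from a triple to a double bond. As drawn, from left to right, this step is a Diels-Alder reaction of an azine with an alkyne.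

How high should the climb be? The forecaster assumed that the ring would supply the low-lying empty orbital and the alkyne the filled one. It reasoned that the alkyne would be a poor partner and stiff on the way to a bent geometry. The forecaster thought that the lone pair of the ester oxygen on C6 would work mildly against the reaction. The forecaster concluded that the barrier would stand clearly above those of better partners.

How much energy should the step release? The forecaster reasoned that two new sigma bonds would be paid for with one pi bond of the alkyne and the weak stabilization of the ring. It judged that the nitrogen-nitrogen double bonds would be reasonably strong. The forecaster concluded that the step would release energy and stay short of what an ordinary diene releases.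

What does the saddle point cost? Unless something else is named, barriers are counted from the separated molecules and given in electronic energy, in the gas phase, at ωB97M-V/def2-TZVP//B3LYP-D3(BJ)/def2-SVP. The calculation arrives at an 18.2 kcal/mol barrier above the separated molecules, in electronic energy at ωB97M-V/def2-TZVP//B3LYP-D3(BJ)/def2-SVP in the gas phase. The blind forecast of 23.0 kcal/mol for the barrier in electronic energy above the separated molecules at ωB97M-V/def2-TZVP//B3LYP-D3(BJ)/def2-SVP in the gas phase proved 4.8 kcal/mol too high.

What happens to that figure with each kind of energy? Zero-point energy brings a 19.3 kcal/mol barrier above the separated molecules, in electronic energy with zero-point energy at ωB97M-V/def2-TZVP//B3LYP-D3(BJ)/def2-SVP in the gas phase. Enthalpy gives an 18.1 kcal/mol barrier above the separated molecules, in enthalpy at ωB97M-V/def2-TZVP//B3LYP-D3(BJ)/def2-SVP in the gas phase. Free energy comes in with a 30.6 kcal/mol barrier above the separated molecules, in free energy (harmonic, 1 atm) at ωB97M-V/def2-TZVP//B3LYP-D3(BJ)/def2-SVP in the gas phase. The treatment of low modes after Grimme gives each vibration an entropy between that of a harmonic oscillator and that of a free rotor, the closer to the rotor the softer the vibration, while zero-point energy and enthalpy stay harmonic. This treatment yields a 30.2 kcal/mol barrier above the separated molecules, in free energy (low modes after Grimme, 1 atm) at ωB97M-V/def2-TZVP//B3LYP-D3(BJ)/def2-SVP in the gas phase. A change of standard state brings a 28.7 kcal/mol barrier above the separated molecules, in free energy (harmonic, 1 M) at ωB97M-V/def2-TZVP//B3LYP-D3(BJ)/def2-SVP in the gas phase. The same change with the low modes treated this way brings a 28.3 kcal/mol barrier above the separated molecules, in free energy (low modes after Grimme, 1 M) at ωB97M-V/def2-TZVP//B3LYP-D3(BJ)/def2-SVP in the gas phase.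

From where is the climb counted? Everything so far starts at the separated molecules. The complex at the reactant end of the path offers a second start, and from there the calculation finds a 22.4 kcal/mol barrier above the complex of the two partners, in electronic energy at ωB97M-V/def2-TZVP//B3LYP-D3(BJ)/def2-SVP in the gas phase. With low modes after Grimme, that start carries a 24.7 kcal/mol barrier above the complex of the two partners, in free energy (low modes after Grimme, 1 atm) at ωB97M-V/def2-TZVP//B3LYP-D3(BJ)/def2-SVP in the gas phase. Counted from the complex of the two partners the barrier in electronic energy at B3LYP-D3(BJ)/def2-SVP in the gas phase is 6.8 kcal/mol higher than counted from the separated molecules. The depth of the complex is no sharp number here: in a double-zeta basis close partners borrow each other's basis functions, and that lowers both the complex and the transition state by a few kcal/mol against the separated molecules.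

Where does the step lead? The path ends with a reaction energy of -36.8 kcal/mol between the minima at the two ends of the path, in electronic energy at ωB97M-V/def2-TZVP//B3LYP-D3(BJ)/def2-SVP in the gas phase. The geometry method alone has a reaction energy of -35.2 kcal/mol between the minima at the two ends of the path, in electronic energy at B3LYP-D3(BJ)/def2-SVP in the gas phase. The step has a reaction energy of -40.9 kcal/mol between the separate, relaxed molecules of the two sides, in electronic energy at ωB97M-V/def2-TZVP//B3LYP-D3(BJ)/def2-SVP in the gas phase. The blind forecast of -28.0 kcal/mol for the reaction energy in electronic energy between the separate, relaxed molecules of the two sides at ωB97M-V/def2-TZVP//B3LYP-D3(BJ)/def2-SVP in the gas phase proved 12.9 kcal/mol too high.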